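Question: for the hydrogen shift that turns `O=Cc1ncco1` into `O[C+]=C1[N-]C=CO1`, how high is the barrier, how long are the two changing bonds to hydrogen at the saddle point, and where on the path does that saddle point lie?

The forecaster could see the two drawn structures, the bonds that change, and the level and medium asked for. It could see no energy, no distance and no bond order. The labelled reaction is `c1coc([CH:7]=[O:6])n1>>C1=COC(=[C+:7][OH:6])[N-]1`. In the reactant a formyl group hangs on the ring carbon that lies between the ring oxygen and the ring nitrogen. Its carbon C7 carries the hydrogen H7 and a double bond to the oxygen O6. In the product the former H7 stands on O6. C7 is drawn with a positive formal charge and a double bond to the ring carbon, and the ring nitrogen is drawn with a negative formal charge. So C7-H7 breaks and O6-H7 forms, and O6-C7 drops to a single bond. The hydrogen moves between two atoms that are bonded to each other, so the reacting atoms H7, C7 and O6 make a ring of three.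

From these structures the forecaster reasoned as follows. The forecaster pictured the hydrogen passing through a tight three-membered arrangement, where it would be partly bonded to carbon and oxygen at once. The forecaster judged the product to be a hydroxycarbene that should lie high above the aldehyde. On both counts it expected a very costly shift. The forecaster thought that the ring and the hydroxy group could take up some of the developing positive character on the carbon, so it expected the cost to be eased a little. The forecaster argued that so demanding a product should pull the transition state toward itself, and it guessed a late one. It expected the bond from carbon to hydrogen to be stretched and the bond from oxygen to hydrogen to be in good part made. It guessed that the hydrogen would stand almost midway between its two partners, with the distance to oxygen the slightly longer one.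

Now the calculation, beginning with geometry. The starting point is a C7-H7 distance of 1.12 Å at the reactant end of the path, and the end point of the transfer is an O6-H7 distance of 0.97 Å at the product end of the path. Between them the calculation places a saddle point with O6-H7 at 1.18 Å and C7-H7 at 1.25 Å at the transition state. It has a single imaginary frequency of 2038i cm-1, and of the stretching of the two forming and breaking bonds in the imaginary mode, O6-H7 makes up 69%. As to the course of the change, along the path the bonds change in one stage.

How far have the bonds changed at that point? A word on terms: by bond order is meant the Wiberg bond order in the IAO basis, by charge the IAO charge, at B3LYP-D3(BJ)/def2-SVP. The calculation gives a bond order of 0.49 for C7-H7 at the transition state and a bond order of 0.35 for O6-H7, beside a bond order of 1.70 for O6-C7. On the scale from reactant to product, the two forming and breaking bonds have made 40% of their change in bond order on average. The charges tell what kind of hydrogen is moving. The calculation gives H7 with a charge of 0.11 e at the reactant end of the path and H7 with a charge of 0.38 e at the transition state. For the carbon it gives C7 with a charge of 0.23 e at the reactant end of the path and C7 with a charge of -0.01 e at the transition state.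

The energies remain, and their convention comes with them: barriers are counted from the minimum at the reactant end of the path; unless something else is named they are given in electronic energy, in the gas phase, at ωB97M-V/def2-TZVP//B3LYP-D3(BJ)/def2-SVP. The calculation gives an 83.8 kcal/mol barrier in electronic energy above the minimum at the reactant end of the path at ωB97M-V/def2-TZVP//B3LYP-D3(BJ)/def2-SVP in the gas phase. Across the whole step it gives a reaction energy of 48.8 kcal/mol in electronic energy between the minima at the two ends of the path at ωB97M-V/def2-TZVP//B3LYP-D3(BJ)/def2-SVP in the gas phase.

The guesses can now be taken one at a time. On the breaking bond: the blind forecast of 1.25 Å for C7-H7 at the transition state came out exactly right, which counts as a hit. On the forming bond: the forecast of 1.30 Å for O6-H7 came out 0.12 Å too long, which counts as a hit. But the guess that the distance to oxygen would be the longer one does not hold: at the saddle point O6-H7 is shorter than C7-H7. On the place of the saddle point along the path: the blind forecast that the transition state would be late does not hold: this is a central transition state. On the height of the climb: the blind forecast of 75.0 kcal/mol for the barrier in electronic energy above the minimum at the reactant end of the path at ωB97M-V/def2-TZVP//B3LYP-D3(BJ)/def2-SVP in the gas phase came out 8.8 kcal/mol too low.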